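`C1[O:2][C@H:8]1[CH2:1][C:5]#[N:4]`

I start with the ring in which the bonds change. At the saddle point the reacting atoms form a ring of five: C8, H8, N4, C5, C1. I trace it on the reactant, `C1[O:2][C@H:8]1[CH2:1][C:5]#[N:4]`. C8 is the epoxide carbon that carries H8 and the side chain. C1 is the methylene carbon next to it. C5 and N4 are the cyano group at the end of that chain.

Now I walk round the ring. H8 leaves C8, so C8-H8 breaks. H8 lands on the nitrogen, so N4-H8 forms. The link from the chain to the epoxide goes as well: C1-C8 breaks. That cuts the molecule in two. I commit to that.

What is left on each side? The chain fragment is `[NH:4]=[C:5]=[CH2:1]`. In it N4-C5 drops to a double bond from the triple bond of the cyano group. C5-C1 rises to a double bond. The ring fragment is `C1[O+:2]=[C-:8]1`. It keeps three ring atoms. C8 has given up both its hydrogen and its carbon substituent. As drawn, C8 bears a negative formal charge and O2 a positive one, and C8-O2 rises to a double bond.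

So the count is one bond made, two broken, three changed in order, all in one step. Good. The structures tell me what happens. They do not tell me the price.

How high is the barrier for this fragmentation? And how much does that number move when the level changes while the geometries stay as they are? I need a convention for the energies before I go on: what follows is electronic energy at B3LYP-D3(BJ)/def2-SVP in the gas phase wherever nothing else is named, with each barrier counted from the minimum at the reactant end of the path.

I take the geometry's own level as the anchor. For the climb the calculation gives a barrier in electronic energy above the minimum at the reactant end of the path at B3LYP-D3(BJ)/def2-SVP in the gas phase that comes to 90.0 kcal/mol. For the two fragments at the other end of the path it gives a reaction energy in electronic energy between the minima at the two ends of the path at B3LYP-D3(BJ)/def2-SVP in the gas phase that comes to 78.4 kcal/mol.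

Next I take the level whose name stands closest to the anchor's. The calculation then gives a barrier in electronic energy above the minimum at the reactant end of the path at B3LYP/def2-SVP//B3LYP-D3(BJ)/def2-SVP in the gas phase that comes to 90.4 kcal/mol. Against the anchor, in electronic energy in the gas phase, the change from B3LYP-D3(BJ)/def2-SVP to B3LYP/def2-SVP//B3LYP-D3(BJ)/def2-SVP moves the barrier, counted from the minimum at the reactant end of the path, by 0.4 kcal/mol, which counts as about the same.

Then I go to the next level by name. Here the calculation gives a barrier in electronic energy above the minimum at the reactant end of the path at M06-2X/def2-TZVP//B3LYP-D3(BJ)/def2-SVP in the gas phase that comes to 95.2 kcal/mol. Set against the anchor, in electronic energy in the gas phase, the change from B3LYP-D3(BJ)/def2-SVP to M06-2X/def2-TZVP//B3LYP-D3(BJ)/def2-SVP raises the barrier, counted from the minimum at the reactant end of the path, by 5.3 kcal/mol. For the fragments it gives a reaction energy in electronic energy between the minima at the two ends of the path at M06-2X/def2-TZVP//B3LYP-D3(BJ)/def2-SVP in the gas phase that comes to 81.8 kcal/mol.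

One level remains. Its answer for the climb is a barrier in electronic energy above the minimum at the reactant end of the path at ωB97M-V/def2-TZVP//B3LYP-D3(BJ)/def2-SVP in the gas phase that comes to 94.0 kcal/mol. For the fragments the calculation gives a reaction energy in electronic energy between the minima at the two ends of the path at ωB97M-V/def2-TZVP//B3LYP-D3(BJ)/def2-SVP in the gas phase that comes to 79.4 kcal/mol. As for the shift, in electronic energy in the gas phase, the change from B3LYP-D3(BJ)/def2-SVP to ωB97M-V/def2-TZVP//B3LYP-D3(BJ)/def2-SVP raises the barrier, counted from the minimum at the reactant end of the path, by 4.1 kcal/mol.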